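The forecaster could see the two drawn reactants, the two drawn products, the list of bonds that change and the method to be used. No energy, no length and no bond order of the calculation was available to it. As drawn, the reaction is `C[OH:7].[H]/N=[C:1](\C)[CH:3]=C>>[H]/N=[C:1](\C)[O:7]C.C=[CH2:3]`, and partner A is `C[OH:7]`, which bears H7 and O7, and partner B is `[H]/N=[C:1](\C)[CH:3]=C`, which bears C1 and C3. The structures alone show what has to happen. O7 carries H7 and a methyl group. C1 is the imine carbon, which also carries a methyl group and the vinyl carbon C3. On the product side C1 is bonded to O7, and C3 has left with the former H7 as part of `C=[CH2:3]`. Two bonds form, O7-C1 and H7-C3. Two bonds break, O7-H7 and C1-C3. The four reacting atoms close a ring of four atoms at the transition state.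

From this ring the forecaster reasoned that the exchange would be costly, since four atoms should have to overlap in one cramped arrangement. It thought that the bond between the two trigonal carbons would be hard to cleave, and that the departing vinyl group would find no real stabilisation. The forecaster argued that the polarised imine should let the oxygen begin to bind at C1, and that this should take something off the cost. In the forecaster's view C3 would be a poor base, so it expected the proton to arrive only once the carbon-carbon bond was giving way. The forecaster concluded that the saddle point should lie midway between the two sides, with both breaking bonds stretched and both forming bonds partly made.

The geometry comes first. At the start of the path the optimised structures have O7-H7 measuring 0.97 Å at the reactant end of the path and C1-C3 measuring 1.48 Å. At the saddle point the proton sits between its two partners, with O7-H7 measuring 1.22 Å at the transition state and H7-C3 measuring 1.37 Å. On the bond from oxygen to hydrogen, the forecast of 1.30 Å for O7-H7 came out 0.08 Å too long, which counts as a hit. The carbon skeleton is the next thing to ask about, and the same structure shows C1-C3 measuring 1.94 Å, beside O7-C1 measuring 1.76 Å. The forecast of 2.05 Å for C1-C3 came out 0.11 Å too long, which counts as a hit.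

How far each bond has come is a question for bond orders, and here charges are IAO charges and bond orders are Wiberg bond orders in the IAO basis, at B3LYP-D3(BJ)/def2-SVP. For the two breaking bonds, O7-H7 has made 53% of its change in bond order at the transition state and C1-C3 has made 56% of its change in bond order. For the two forming bonds, O7-C1 has made 49% of its change in bond order and H7-C3 has made 40% of its change in bond order. The spread among the four is expressed by a synchronicity of 0.93 at the transition state, and on average the four forming and breaking bonds stand at 50% of their change in bond order at the transition state. As to where the saddle point lies between the two sides, the blind forecast that the transition state would be central holds: the transition state is central.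

The exchange of electrons between the molecules can be followed as well. In the frontier orbitals, the gap from the HOMO of partner A to the LUMO of partner B at B3LYP-D3(BJ)/def2-SVP, 6.1 eV, is smaller than the gap from the HOMO of partner B to the LUMO of partner A at B3LYP-D3(BJ)/def2-SVP, 8.5 eV. In the charges, partner A has given up 0.07 e of charge at the transition state.

What remains is the energy, for which a convention is needed: what follows is electronic energy at ωB97M-V/def2-TZVP on geometries from B3LYP-D3(BJ)/def2-SVP in the gas phase wherever nothing else is named, with each barrier counted from the separated molecules. Across the whole step the calculation finds a reaction energy in electronic energy between the separate, relaxed molecules of the two sides at ωB97M-V/def2-TZVP//B3LYP-D3(BJ)/def2-SVP in the gas phase that comes to -5.6 kcal/mol. The passage through the ring of four atoms has an 80.7 kcal/mol barrier in electronic energy above the separated molecules at ωB97M-V/def2-TZVP//B3LYP-D3(BJ)/def2-SVP in the gas phase. The blind forecast of 62.0 kcal/mol for the barrier in electronic energy above the separated molecules at ωB97M-V/def2-TZVP//B3LYP-D3(BJ)/def2-SVP in the gas phase came out 18.7 kcal/mol too low.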